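Which bonds have to be made and which broken, and between which labelled atoms? You read that off the reaction as drawn: `C[Si](C)(C)C[C-:7]([CH:4]=[CH2:3])[N+:8]#[C:2]C>>C[Si](C)(C)C[C:7]1=[CH:4][CH2:3][C:2](C)=[N:8]1`. As drawn, from left to right, this step is a 1,5-electrocyclisation of a C-vinyl nitrile ylide.

What do you have on the reactant side? One open-chain molecule with two formal charges, a minus on C7 and a plus on N8. C7 is bonded to N8 and to the vinyl group, in which C4 is double-bonded to the methylene end, C3. N8 is triple-bonded to C2.

What do you have on the product side? One neutral molecule with a five-membered ring, made up of C7, C4, C3, C2 and N8.

Which bond is new? C2-C3 forms, joining the methylene end of the vinyl group to the carbon of the triple bond, and this closes the ring. And which bond is gone? None breaks as drawn; the other changes are changes of bond type. C4-C3 drops to a single bond, and C7-C4 rises to a double bond. The triple bond at N8 is drawn as a double bond on the product side, and both formal charges are gone.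

What sits at the reacting atoms? C2 carries a methyl group, C7 carries a trimethylsilylmethyl group, and C3 carries two hydrogens.

Energies, geometries and harmonic frequencies alike come from B3LYP-D3(BJ)/def2-SVP, gas phase; the class is one in which one molecule becomes another; for both reaction energies the reactant side's energy is taken off the product side's: a difference between the reactant and the product, each at its lowest located minimum. A correction of +1.7 kcal/mol leads from this step's reaction energy of -43.1 kcal/mol in electronic energy to -41.4 kcal/mol with zero-point energy. Zero-point energy is what vibrations hold even at absolute zero; as many molecules leave as entered, and what changes is how stiff the vibrations are. Over all 14,077 computed steps in which one molecule becomes another, whatever their class, none larger than 26 non-hydrogen atoms, around a median of 0.0 kcal/mol, four in five of the corrections lie from -0.9 kcal/mol to +1.8 kcal/mol; for a step whose class is not counted, that gives: the electronic reaction energy as it stands, margin 1.8 kcal/mol. In this one class 99 steps are counted: median correction +1.9 kcal/mol, four fifths of them between +1.6 kcal/mol and +2.1 kcal/mol; this step lies inside that range. To estimate the reaction energy with zero-point energy of a further step of this class, add 1.9 kcal/mol to its electronic reaction energy and allow 0.3 kcal/mol, that range's farthest reach from its median; the two margins come from how far the corrections scatter; the error of the level itself is in neither. This step by the coarser rule: -43.1 kcal/mol unchanged, against -41.4 kcal/mol from the calculation, a gap of 1.7 kcal/mol, inside that rule's margin of 1.8 kcal/mol. The class's rule yields -43.1 kcal/mol plus 1.9 kcal/mol, that is -41.2 kcal/mol, and leaves 0.2 kcal/mol to the computed -41.4 kcal/mol: inside the class's margin of 0.3 kcal/mol; here the class's rule comes nearer. With the geometries unchanged, a better level, ωB97M-V/def2-TZVP, gives this step an electronic reaction energy of -52.3 kcal/mol.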